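Which bonds have to be made, and which broken? Take them from the drawing, atom by atom: `C[C:6]#[N+:1][N-:7][C:2](c1ccc([N+](=O)[O-])cc1)=[O:9]>>C[c:6]1[n:1][n:7][c:2](-c2ccc([N+](=O)[O-])cc2)[o:9]1`. As drawn, from left to right, this step is a ring closure of an N-acyl nitrile imine to a 1,3,4-oxadiazole. One bond is new on the product side: C6-O9 forms. And what is gone? No atom leaves its partner, so nothing on the drawing breaks; the other changes are changes of bond order. C2-O9 drops to a single bond. N7-C2 rises to a double bond. C6-N1 drops to a double bond.

What is the molecule on the left? It is an open chain with the five reacting atoms in a row: C6, N1, N7, C2, O9. C6 bears a methyl group and has its triple bond to N1, and N1 carries a formal positive charge. N1 is singly bonded to N7, which carries a formal negative charge. N7 is singly bonded to C2, the carbon of a carbonyl group whose oxygen is O9. What else sits at C2? A benzene ring, with a nitro group at the ring position opposite C2.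

And the molecule on the right? It is a five-membered ring of two carbons, two nitrogens and one oxygen, and the formal charges on N1 and N7 are gone. O9 now has two carbon neighbours, C2 and C6. Each of those carbons carries one substituent outside the ring: the methyl group on C6, the nitro-bearing benzene ring on C2.

Electronic energies in the gas phase are used throughout; one set of geometries, optimised at B3LYP-D3(BJ)/def2-SVP, serves both levels; reaction energies are differences between the reactant and the product, each at its lowest located minimum. From M06-2X/def2-TZVP to ωB97M-V/def2-TZVP this step's reaction energy goes from -35.6 kcal/mol to -38.8 kcal/mol; the shift is -3.2 kcal/mol. Over 134 counted steps of this class, the median shift is -3.3 kcal/mol and eight of ten fall between -3.6 kcal/mol and -3.1 kcal/mol; this step is among those counted and lies inside that span. For a further step in this class, take 3.3 kcal/mol off its reaction energy at M06-2X/def2-TZVP to estimate the one at ωB97M-V/def2-TZVP, give or take 0.3 kcal/mol, that span's farthest reach from its median; such a margin covers the move from one level to the other and says nothing of the error left at the second. For this step the rule yields -35.6 kcal/mol less 3.3 kcal/mol, that is -38.9 kcal/mol; the calculation at ωB97M-V/def2-TZVP has -38.8 kcal/mol, 0.1 kcal/mol away, inside the margin.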